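I start with the drawings. `C/[C:2](N)=[CH:3]\[CH:10]=[CH:4]/N>>C[C@@:2]1(N)[C@H:4](N)[CH:10]=[CH:3]1` is the first reaction. `C[CH:8]([C:9]#[C:1]O)[NH2:6]>>[H]/[O+]=[C-:1]/[CH:9]=[C:8](/C)[NH2:6]` is the second reaction. I read each one atom by atom and commit to each reading before I go on.

Now the first reaction. What goes in? An open chain of four carbons, in the order C2, C3, C10, C4. I walk along it. C2-C3 is drawn double. C3-C10 is drawn single. C4-C10 is drawn double. Two double bonds, then, joined through one single bond: a diene. Now the groups on the chain. C2 bears a methyl group and an amino group. C3 bears one hydrogen. C10 bears one hydrogen. C4 bears one hydrogen and an amino group. Both ends of the chain carry nitrogen, and the methyl group sits at the C2 end. The molecule has no ring and no formal charge. I count the bonds to hydrogen: three on the methyl group, two on each nitrogen, three on the chain carbons. Ten bonds to hydrogen, then.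

Now the right side. The atoms are the same, and the chain has closed. C2-C4 forms. That is the one new bond, and nothing breaks. It joins the two ends of the chain, so a ring closes. I go round it: C2, C4, C10, C3, and back to C2. Four atoms. The remaining changes are a shuffle of double bonds. C2-C3 drops to a single bond. C4-C10 drops to a single bond. C3-C10 rises to a double bond. Where the chain had two double bonds at its ends, the ring has one, between the two inner carbons. C2 now holds four single bonds: the methyl group, the amino group and two ring bonds. C4 also holds four single bonds: its hydrogen, its amino group and two ring bonds. Both are stereocentres in the drawn product. Every hydrogen sits on the atom where it began. What is new at the end is a ring of four atoms with one double bond and two stereocentres.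

All barriers here stand at ωB97M-V/def2-TZVP on geometries from B3LYP-D3(BJ)/def2-SVP in the gas phase; each barrier is counted from the minimum at the reactant end of the path. A frequency calculation at B3LYP-D3(BJ)/def2-SVP gives the zero-point and thermal terms; the temperature is 298.15 K. For the first reaction, in kcal/mol: 49.3 in electronic energy, 48.0 with zero-point energy, 47.5 as an enthalpy, 48.7 as a free energy (harmonic, 1 atm), 48.6 as a free energy (low modes after Grimme, 1 M).

Now the second reaction. What goes in this time? A short chain again, but a different one. C8 is a saturated carbon with four neighbours: a methyl group, the nitrogen N6, the hydrogen H8 and the carbon C9. N6 belongs to an amino group. C9 is joined to C1 by a triple bond. C1 bears a hydroxyl group. So the chain runs from the methyl group through C8 and C9 to C1 and ends at oxygen. I count the bonds to hydrogen here too: three on the methyl group, two on N6, H8 on C8, one on the oxygen. Seven bonds to hydrogen, then.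

The right side keeps the same heavy atoms in the same order. One hydrogen has changed its place. C8-H8 breaks. C9-H8 forms. So H8 goes from C8 to the neighbouring C9, across one carbon-carbon bond. One bond forms, one breaks, and both end at H8. C8-C9 rises to a double bond. C1-C9 drops to a single bond. So the triple bond has gone from the chain. N6 stays on C8 as drawn, with its two hydrogens. The methyl group stays on C8 too. C9 now carries the former H8 and C1. The oxygen keeps its hydrogen, and it is drawn doubly bonded to C1. Formal charges appear: a plus on the oxygen, a minus on C1. The molecule stays neutral overall. What is new at the end is a double bond between C8 and C9 and a charged pair at C1 and its oxygen. No ring appears anywhere.

The barrier of the second reaction, kind by kind, in kcal/mol: 52.0 (electronic energy), 48.8 (with zero-point energy), 48.4 (enthalpy), 49.2 (free energy, harmonic, 1 atm), 49.2 (free energy, low modes after Grimme, 1 M).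

Each arrow has one molecule on its left and one on its right. From 1 atm to 1 M neither free-energy barrier moves: in each reaction one species becomes one saddle point. Apart from the standard state, the last step moves the first reaction's barrier by about -0.1 and the second's by about +0.1 kcal/mol: the low modes' treatment after Grimme.

Now I lay the two drawings next to each other. Where are they alike? Each starts from an open chain. Each carries a methyl group and an amino group on one and the same carbon. Each keeps all its heavy atoms, and nothing leaves. Each has one bond that forms. Where do they part? The first chain has two double bonds, and the second has a triple bond. The first has a further amino group and no oxygen, and the second has a hydroxyl group. The first ends as a ring, and the second ends as an open chain. The new bond in the first joins carbon to carbon, and every hydrogen stays where it was. The new bond in the second joins carbon to hydrogen. The first ends with no formal charges, and the second ends with two.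

Side by side, one or more of the bonds that form or break in the second reaction end at a hydrogen atom, in the first reaction none does; both start from one molecule and end as one; the two are paired because their electronic barriers lie within 5.0 kcal/mol, their heavy atoms within three, they share no molecule and are not of one class. The second reaction's barrier is the higher by 2.7 kcal/mol in electronic energy; in free energy (low modes after Grimme, 1 M) no more than 1.0 kcal/mol lies between the two. Zero-point energy changes the first reaction's barrier less the second's by +1.9, the step to enthalpy by -0.1, the step to free energy by +0.4 and the last step by -0.1 kcal/mol: +2.1 kcal/mol in all, from -2.7 kcal/mol in electronic energy to -0.6 kcal/mol in free energy (low modes after Grimme, 1 M); a plus raises the first reaction's barrier against the second's. Of the four steps zero-point energy moves the gap most; that step leads in 74 of every 100 pairs of this kind (a hydrogen at the changing bonds in one reaction alone; both from one molecule to one) drawn as this one is, computed alike, in which one step leads at all. Adding zero-point energy moves the second reaction's barrier by -3.2 and the first reaction's by -1.3 kcal/mol: the second reaction's step is the lower by 1.9 kcal/mol.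

C8-H8, the bond that breaks in the second reaction, sits on the carbon bearing the methyl group and N6, next to the triple bond between C9 and C1. In the calculation, the first reaction has ten modes above 2,500 cm-1 in the reactant and ten at the saddle point; the second has seven and six; in both the first count equals the number of bonds to hydrogen atoms; C8-H8, the one bond to hydrogen that breaks in the second reaction, stands beside one such mode that is missing at its saddle point; the first reaction has no bond to hydrogen that breaks and keeps every such mode. For the ring closure and the hydrogen shift, the modes above 2,500 cm-1 move the first reaction's barrier by -0.7 and the second's by -3.8 kcal/mol: the second reaction's part is the lower by 3.1 kcal/mol; all other modes together move the first's by -0.6 and the second's by +0.6 kcal/mol. My pair has H8 moving in one reaction alone: the zero-point step is the lower where a hydrogen is among the atoms whose bonds form or break, as in 79 of 100 pairs of this kind; here every pair of the kind is counted, whichever step leads, and only the two zero-point steps are compared. Stretches of bonds to hydrogen make up the modes above 2,500 cm-1; the second reaction's saddle point has one such stretch fewer than the reactant, that of the bond to hydrogen that breaks, and that stretch's zero-point energy comes off the barrier; of the 3.1 kcal/mol that the modes above 2,500 cm-1 put between the two zero-point steps, all other modes together take back 1.2 kcal/mol.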